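Let us start with what the forecaster has in front of it: the two drawn molecules, the list of bonds that change, the shape of the approach, and the question. It has no geometry, no energy and no frequency. On the board, partner A is `Br[c:5]1[cH:2][cH:9][cH:4]o1`, which bears C2, C4, C5 and C9, and partner B is `C/[CH:7]=[CH:3]/C=O`, which bears C3 and C7. Partner A is a five-membered ring with one oxygen in it; C5 carries the bromine, C4 on the other side of the oxygen carries a hydrogen, and C2 and C9 close the ring between them. Partner B is a short chain in which C7 bears the methyl group and C3 bears the aldehyde group. In the product, `C[C@H:7]1[C@@H:4]2[CH:9]=[CH:2][C@@:5](Br)(O2)[C@@H:3]1C=O`, C5-C3 forms and C4-C7 forms, so a new six-membered carbon ring appears with the oxygen bridging it. The drawn structures also show the rest of the bookkeeping. C2-C9 rises to a double bond. C5-C2 drops to a single bond, C9-C4 drops to a single bond, and C3-C7 drops to a single bond.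

Now the forecast. The forecaster reasoned that the aldehyde group pulls electron density toward itself, so that C7 should be the electron-poor end of partner B. It thought that the bromine on C5 acts as a weak lone-pair donor, and that the frontier density of partner A should therefore be greatest at C4. From this the forecaster expected C4-C7 to be the more advanced contact and C5-C3 the one that trails. It also reasoned that the methyl group on C7 would blunt that difference a little, so it guessed two lengths that lie fairly close to each other.

For the barrier, the forecaster argued that partner A would have to give up the special stabilisation of its ring. It assumed that bringing two molecules into one would add a further cost in free energy. The forecaster judged that the reaction should be close to thermoneutral, so that nothing would pull the saddle point toward the reactant side. With the ring of partner A pictured as still largely intact, the forecaster concluded that the transition state should be central.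

We turn to the optimised saddle point and begin with geometry. The reacting atoms form a ring of six atoms in the endo arrangement, with the aldehyde carbonyl group s-cis to the reacting C3-C7 double bond, and the structure carries a single imaginary frequency of 406i cm-1. At the bromine-bearing carbon we find C5-C3 measuring 2.55 Å at the transition state. On this length, the forecast of 2.45 Å for C5-C3 came out 0.10 Å too short, which counts as a hit. At the other end of partner A the calculation has C4-C7 measuring 1.86 Å. The forecast of 2.15 Å for C4-C7 came out 0.29 Å too long. For scale, the finished bonds show C5-C3 measuring 1.58 Å at the product end of the path and C4-C7 measuring 1.57 Å.

How far along is each bond electronically? A convention before we read anything: the charges are IAO charges and the bond orders are of Wiberg's kind, in the IAO basis, at B3LYP-D3(BJ)/def2-SVP. With that in hand, C5-C3 has covered 23% of the way to its product bond order at the transition state, and C4-C7 has covered 62% of the way to its product bond order. The motion along the reaction coordinate is divided in its own way: of the stretching of the two forming bonds in the imaginary mode, C4-C7 makes up 81%. Within partner A we read a bond order of 1.53 for C2-C9 at the transition state and a bond order of 1.33 for C5-C2. Averaging over the pair, the two forming bonds have made 43% of their change in bond order on average. Where the saddle point lies on the path: the blind forecast that the transition state would be central holds: the saddle point is central.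

What about charge passing between the two molecules? In the computed structure, partner A has given up 0.20 e of charge at the transition state.

That leaves the energies, and these need their convention too: the level is ωB97M-V/def2-TZVP//B3LYP-D3(BJ)/def2-SVP in the gas phase and the energies are given in free energy (low modes after Grimme, 1 atm), unless something else is named; a barrier is counted from the separated molecules. For the overall balance the calculation returns a 4.2 kcal/mol reaction energy in free energy (low modes after Grimme, 1 atm) between the separate, relaxed molecules of the two sides at ωB97M-V/def2-TZVP//B3LYP-D3(BJ)/def2-SVP in the gas phase. The climb to the saddle point comes out as a barrier of 35.5 kcal/mol in free energy (low modes after Grimme, 1 atm) above the separated molecules at ωB97M-V/def2-TZVP//B3LYP-D3(BJ)/def2-SVP in the gas phase. As to that height, the blind forecast of 31.0 kcal/mol for the barrier in free energy (low modes after Grimme, 1 atm) above the separated molecules at ωB97M-V/def2-TZVP//B3LYP-D3(BJ)/def2-SVP in the gas phase came out 4.5 kcal/mol too low.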